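`[CH:2]#[N+:4][CH2-:9].CC(C)(C)[C:6]#[C:7]C`

Look first at what sits on the reacting atoms. In the chain of three atoms, C2 carries one hydrogen, N4 in the middle carries none, and C9 carries two. N4 bears a formal positive charge and C9 a formal negative one. In the alkyne, C6 bears the tert-butyl group and C7 bears the methyl group. Here is the step as drawn: `[CH:2]#[N+:4][CH2-:9].CC(C)(C)[C:6]#[C:7]C>>CC(C)(C)[C:6]1=[C:7](C)[CH2:9][N:4]=[CH:2]1`

As drawn, from left to right, this step is a 1,3-dipolar cycloaddition of a nitrile ylide to an alkyne.

Which bonds are new? C2-C6 forms and C9-C7 forms. The product is a five-membered ring.

How high a barrier would you guess from these structures alone? The forecaster reasoned that the dipole was very reactive and should add easily even to an unactivated alkyne. It reasoned that the tert-butyl and methyl groups would make this alkyne a poorer partner than a bare one. Placing the tert-butyl carbon next to C2 should add only a small penalty. The forecaster concluded that the barrier should lie somewhat above the one for a bare alkyne and still be easy to cross.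

And the energy of the whole step? The forecaster reasoned that two strong sigma bonds would replace two weaker pi bonds and that the high-energy dipole would vanish. Both changes should make the reaction energy negative.

Now you can turn to the calculation: what follows is electronic energy at ωB97M-V/def2-TZVP on geometries from B3LYP-D3(BJ)/def2-SVP in the gas phase wherever nothing else is named, with each barrier counted from the complex of the two partners. Start from the bare saddle point, where the calculation finds a 15.2 kcal/mol barrier in electronic energy above the complex of the two partners at ωB97M-V/def2-TZVP//B3LYP-D3(BJ)/def2-SVP in the gas phase. The blind forecast of 12.0 kcal/mol for the barrier in electronic energy above the complex of the two partners at ωB97M-V/def2-TZVP//B3LYP-D3(BJ)/def2-SVP in the gas phase lies 3.2 kcal/mol under the calculated value.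

What happens as you walk through the kinds of energy? Next comes a 15.6 kcal/mol barrier in electronic energy with zero-point energy above the complex of the two partners at ωB97M-V/def2-TZVP//B3LYP-D3(BJ)/def2-SVP in the gas phase. One kind on, you meet a 14.5 kcal/mol barrier in enthalpy above the complex of the two partners at ωB97M-V/def2-TZVP//B3LYP-D3(BJ)/def2-SVP in the gas phase. The harmonic treatment of free energy then gives an 18.8 kcal/mol barrier in free energy (harmonic, 1 atm) above the complex of the two partners at ωB97M-V/def2-TZVP//B3LYP-D3(BJ)/def2-SVP in the gas phase.

What are low modes after Grimme? That treatment places each vibration's entropy between that of a harmonic oscillator and that of a free rotor, closer to the rotor the softer the vibration, and leaves the other vibrational terms harmonic. With it you have a 17.4 kcal/mol barrier in free energy (low modes after Grimme, 1 atm) above the complex of the two partners at ωB97M-V/def2-TZVP//B3LYP-D3(BJ)/def2-SVP in the gas phase.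

And the standard state? The harmonic treatment now gives an 18.8 kcal/mol barrier in free energy (harmonic, 1 M) above the complex of the two partners at ωB97M-V/def2-TZVP//B3LYP-D3(BJ)/def2-SVP in the gas phase. Its partner with the soft vibrations treated after Grimme is a 17.4 kcal/mol barrier in free energy (low modes after Grimme, 1 M) above the complex of the two partners at ωB97M-V/def2-TZVP//B3LYP-D3(BJ)/def2-SVP in the gas phase.

Where does the step lead? The step has a reaction energy of -87.1 kcal/mol in electronic energy between the minima at the two ends of the path at ωB97M-V/def2-TZVP//B3LYP-D3(BJ)/def2-SVP in the gas phase. The geometry method alone has a reaction energy of -82.3 kcal/mol in electronic energy between the minima at the two ends of the path at B3LYP-D3(BJ)/def2-SVP in the gas phase. For the step as a whole, the blind forecast of -62.0 kcal/mol for the reaction energy in electronic energy between the minima at the two ends of the path at ωB97M-V/def2-TZVP//B3LYP-D3(BJ)/def2-SVP in the gas phase lies 25.1 kcal/mol over the calculated value.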